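`CCOC[C:1]#[CH:7].C1CO[BH:2]O1`

Two bonds form and one breaks: C7-B2 and C1-H2 form, B2-H2 breaks, all in the step `CCOC[C:1]#[CH:7].C1CO[BH:2]O1>>CCOC/[CH:1]=[CH:7]/[B:2]1OCCO1`. The two partners, without labels, are `C#CCOCC` and `B1OCCO1`. The first is a chain with a terminal triple bond. C7 is the end carbon and carries one hydrogen; C1 is its neighbour and carries a methylene group, and that methylene is joined through an oxygen to an ethyl group. The second partner is a five-membered ring with two oxygens. B2 is bonded to both ring oxygens and to H2.

On the right of the arrow, C7 holds B2 and its own hydrogen, C1 holds the former H2 and the methylene, and C7-C1 is drawn double where the left side has it triple. The ring around B2 is drawn the same on both sides, and so are the ethyl group and its oxygen. The one hydrogen that moves is H2, from B2 to C1.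

As drawn, from left to right, this step is a hydroboration of an alkyne by a free monomeric borane, boron and hydrogen adding to one side over four centres. The path has a single stage.

Conventions for these notes: the charges are IAO charges and the bond orders are of Wiberg's kind, in the IAO basis. For energies, here the level is B3LYP-D3(BJ)/def2-SVP in the gas phase, energies are told in electronic energy and a barrier is measured from the complex of the two partners, save where something else is named.

Where does the transition state lie along the stretch in which C7-B2, C1-H2 and B2-H2 change? 43% of the stretch of the path in which the bonds change lies before the transition state. And how far have the bond changes come there? Judged by how far the bond changes have come at the transition state, 34% on average (under 40% early, over 60% late), the transition state is early; the per cent of the stretch says where it lies on the way, which is another measure. How do the two new bonds, C7-B2 and C1-H2, stand against each other at the transition state? At the transition state, C7-B2 is further along than C1-H2. And C7-B2 against the bond that breaks, B2-H2? C7-B2 is further along than B2-H2 at the transition state.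

How high is that transition state? The calculation gives the step a barrier that comes to 36.9 kcal/mol above the complex of the two partners, in electronic energy at B3LYP-D3(BJ)/def2-SVP in the gas phase. Right beside it stands a barrier that comes to 37.3 kcal/mol above the complex of the two partners, in electronic energy at ωB97M-V/def2-TZVP//B3LYP-D3(BJ)/def2-SVP in the gas phase.

Beyond the transition state, look at B2-H2, C1-H2 and C7-B2. In the calculation, the point at 50% of the stretch of the path in which the bonds change has an electronic energy at B3LYP-D3(BJ)/def2-SVP in the gas phase of 34.0 kcal/mol above the complex of the two partners, with 1.67 Å for C7-B2 (bond order 0.68), 1.50 Å for C1-H2 (0.33), 1.32 Å for B2-H2 (0.51). Stay with the same three: C7-B2, C1-H2, B2-H2. The point at 100% of that stretch has an energy of -15.0 kcal/mol, with 1.53 Å for C7-B2 (bond order 0.95), 1.11 Å for C1-H2 (0.89), 2.00 Å for B2-H2 (0.04). The path goes on beyond the point at 100% of that stretch: the energy there is still 34.5 kcal/mol above the minimum at the product end of the path. Computed for the step is a reaction energy that comes to -49.5 kcal/mol between the minima at the two ends of the path, in electronic energy at B3LYP-D3(BJ)/def2-SVP in the gas phase.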